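`O=[c:9]1[o:5][c:1](-c2ccc(-c3ccccc3)o2)[n:2][s:8]1`

Start with what hangs on the ring. C1 carries a furan ring, and that furan bears a phenyl group on the carbon at the other side of its oxygen. In the five-membered ring, C1 is bonded to O5 and N2. Next to O5 sits C9, the carbonyl carbon, with its carbonyl oxygen outside the ring. S8 closes the ring between N2 and C9. The reaction as drawn is `O=[c:9]1[o:5][c:1](-c2ccc(-c3ccccc3)o2)[n:2][s:8]1>>O=[C:9]=[O:5].c1ccc(-c2ccc([C:1]#[N+:2][S-:8])o2)cc1`. As drawn, from left to right, this step is a loss of carbon dioxide from a 1,3,4-oxathiazol-2-one to a nitrile sulfide.

Two bonds break, C1-O5 and S8-C9. C9 leaves with O5 and the carbonyl oxygen as carbon dioxide. C1, N2 and S8 stay on the furan as a chain, with a positive charge on N2 and a negative charge on S8. Neither the furan nor the phenyl group has a bond that changes.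

The forecaster judged S8-C9 to be the long and soft bond and C1-O5 the shorter and stronger one. It reasoned that the sulfur lone pairs would feed the new dipole. The forecaster expected S8-C9 to stretch first, and it expected C1-O5 to break only once C1-N2 had tightened. The forecaster expected one transition state with no intermediate, so the path should run in one stage. The forecaster reasoned that a high-energy dipole would be balanced by a very stable carbon dioxide, and it expected the transition state to be central. The forecaster reasoned that a ring like this would need real heating to give up carbon dioxide, and it guessed a barrier from that.

Now to the calculation. What follows is electronic energy at B3LYP-D3(BJ)/def2-SVP in the gas phase wherever nothing else is named, with each barrier counted from the minimum at the reactant end of the path. The bond orders are of Wiberg's kind, in the IAO basis. Look at C1-O5 and S8-C9: 4% into the stretch of the path in which the bonds change, the electronic energy at B3LYP-D3(BJ)/def2-SVP in the gas phase stands at 9.2 kcal/mol above the minimum at the reactant end of the path; C1-O5 is 1.48 Å long (bond order 0.92), S8-C9 is 1.87 Å long (0.95).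

Where does the transition state lie? The transition state comes at 49% of the stretch of the path in which the bonds change. The blind forecast that the transition state would be central does not hold: judged by how far the bond changes have come at the transition state, 61% on average (under 40% early, over 60% late), the transition state is late; the per cent of the stretch says where it lies on the way, which is another measure.

Do C1-O5 and S8-C9 change together or one after the other? The blind forecast that S8-C9 would change before C1-O5 along the path does not hold: along the path S8-C9 lags behind C1-O5. C1-O5 is half changed at 33% of the stretch of the path in which the bonds change, and S8-C9 is half changed at 49% of that stretch. The blind forecast that the path would run in one stage holds: along the path the bonds change in one stage.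

Look again at C1-O5 and S8-C9: 49% into the stretch of the path in which the bonds change, the electronic energy at B3LYP-D3(BJ)/def2-SVP in the gas phase stands at 34.9 kcal/mol above the minimum at the reactant end of the path; C1-O5 is 2.04 Å long (bond order 0.28), S8-C9 is 2.19 Å long (0.53). The point at 49% of that stretch is not the path's end: its energy stands 27.2 kcal/mol above the minimum at the product end of the path. The calculation gives a reaction energy of 7.7 kcal/mol in electronic energy between the minima at the two ends of the path at B3LYP-D3(BJ)/def2-SVP in the gas phase.

How high is the climb? It comes out as a barrier of 42.9 kcal/mol in electronic energy above the minimum at the reactant end of the path at ωB97M-V/def2-TZVP//B3LYP-D3(BJ)/def2-SVP in the gas phase. Beside it stands a barrier of 34.9 kcal/mol in electronic energy above the minimum at the reactant end of the path at B3LYP-D3(BJ)/def2-SVP in the gas phase. The blind forecast of 33.0 kcal/mol for the barrier in electronic energy above the minimum at the reactant end of the path at B3LYP-D3(BJ)/def2-SVP in the gas phase lies 1.9 kcal/mol under the calculated value and counts as a hit. With the geometries unchanged, a better level, ωB97M-V/def2-TZVP, gives this step a reaction energy of +17.8 kcal/mol.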